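Let us start with what the forecaster could see: the two drawn structures, the list of bonds that change, and the question. What it could not see is any number. On the board, partner A is `[H]/[O+:5]=[C-:9]\C/C(C)=N\N`, which bears O5 and C9, and partner B is `[CH4:6]`, which bears H6 and C6. In partner A, C9 is drawn with a formal negative charge and a double bond to O5, which is drawn positive and carries a hydrogen. The chain goes on from C9 through a methylene group to the carbon that bears a methyl group and the hydrazone nitrogen. In the product, C9 has four single bonds. Three atoms do the work: C9-H6 forms, C9-C6 forms, and C6-H6 breaks, so the reacting atoms close a ring of three.

Now the reasoning. The forecaster pictured C9 as a carbene carbon with a filled lone pair and an empty orbital. It reasoned that the empty orbital would approach the C6-H6 bond from the side and pull the hydrogen across. The forecaster argued that the oxygen lone pair should feed into that empty orbital, so that the carbene would be tamer than an unsubstituted one. It thought that the alkyl group on C9 would add some stabilization, and that the hydrazone would be too remote to take part. The forecaster judged that methane would offer no help to the departing hydrogen, so the barrier should be pushed up from the near-zero values of unstabilized carbenes. On the position of the saddle point, the forecaster reasoned that the step should release a lot of energy, since two strong bonds would be made. It expected that this would keep the transition state from being late, while it thought the hydrogen transfer would stand midway. The forecaster concluded that the transition state would be central, with C6-H6 expected to be stretched and C9-H6 expected to be on its way.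

We turn to the calculation, geometry to begin with. The saddle point shows 1.22 Å for C9-H6 and 2.28 Å for C9-C6 and 1.42 Å for C6-H6 at the transition state. For reference, the calculation gives C6-H6 at 1.10 Å at the reactant end of the path, and at the other end C9-H6 at 1.10 Å at the product end of the path and C9-C6 at 1.53 Å. A word on definitions: bond orders are Wiberg bond orders in the IAO basis and charges are IAO charges, at B3LYP-D3(BJ)/def2-SVP. As for how far the bonds have come, on average the three forming and breaking bonds stand at 62% of their change in bond order at the transition state. The motion across the saddle has a single imaginary frequency of 1240i cm-1, and C6-H6 makes up 78% of the stretching of the three forming and breaking bonds in the imaginary mode.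

Now we need energies, and what follows is electronic energy at ωB97M-V/def2-TZVP on geometries from B3LYP-D3(BJ)/def2-SVP in the gas phase wherever nothing else is named, with each barrier counted from the complex of the two partners. The calculation gives a 30.8 kcal/mol barrier in electronic energy above the complex of the two partners at ωB97M-V/def2-TZVP//B3LYP-D3(BJ)/def2-SVP in the gas phase. For the whole step it gives a reaction energy of -60.0 kcal/mol in electronic energy between the minima at the two ends of the path at ωB97M-V/def2-TZVP//B3LYP-D3(BJ)/def2-SVP in the gas phase.

We go through the items one by one. On the height of the climb: the blind forecast of 22.0 kcal/mol for the barrier in electronic energy above the complex of the two partners at ωB97M-V/def2-TZVP//B3LYP-D3(BJ)/def2-SVP in the gas phase came out 8.8 kcal/mol too low. On the breaking bond: the blind forecast of 1.38 Å for C6-H6 at the transition state came out 0.04 Å too short, which counts as a hit. On the new bond to hydrogen: the forecast of 1.28 Å for C9-H6 came out 0.06 Å too long, which counts as a hit. On the place of the saddle point along the path: the blind forecast that the transition state would be central does not hold: the saddle point is late.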